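The bonds to be made and broken, named by their atom labels, can be read from the drawn reaction: `O=[C:3]=[C:9](Cl)Cl.ClC(Cl)=[C:5]=[O:4]>>O=[C:3]1[C:9](Cl)(Cl)[C:5](=C(Cl)Cl)[O:4]1`. As drawn, from left to right, this step is a [2+2] cycloaddition of two ketenes to a 4-alkylidene beta-lactone (the diketene type).

Both starting molecules are the same compound, a ketene whose terminal carbon carries two chlorine atoms. Each has two double bonds meeting at its central carbon. The labels separate the two molecules by the atoms that react. In the C3 molecule, C3 is the central carbon and C9 is the terminal carbon with the two chlorines, while the oxygen on C3 carries no label. In the C5 molecule, C5 is the central carbon and O4 is the oxygen on it, while the terminal carbon with its two chlorines carries no label.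

The C3 molecule reacts across its carbon-carbon double bond, and the C5 molecule reacts across its carbon-oxygen double bond. Two bonds form. C9-C5 joins the terminal carbon of the C3 molecule to the central carbon of the C5 molecule. C3-O4 joins the central carbon of the C3 molecule to the oxygen of the C5 molecule. C9-C3 drops to a single bond, and C5-O4 drops to a single bond.

The product holds a new four-membered ring of C3, C9, C5 and O4. C3 keeps its carbonyl oxygen and now bears O4, and C9 keeps its two chlorines and now bears C5. Outside the ring, C5 keeps its double bond to the carbon with the other two chlorines.

Both barriers count from the separated molecules, at B3LYP-D3(BJ)/def2-SVP in the gas phase, with geometries and harmonic frequencies of that level; in this class two molecules meet at the saddle point. Vibrations keep half a quantum each even at absolute zero: the zero-point energy; its change on the way to the saddle point goes into the barrier. 16.8 kcal/mol in electronic energy, 16.6 kcal/mol with zero-point energy: a correction of -0.2 kcal/mol. Over 272 counted reactions of the class: a median of +1.3 kcal/mol, +0.8 kcal/mol to +1.9 kcal/mol for four in five. Adding 1.3 kcal/mol to the electronic barrier of each of these reactions gave the one with zero-point energy to within 0.6 kcal/mol in at least four cases in five: the margin to keep. This reaction's own sum, 18.1 kcal/mol, misses the computed 16.6 kcal/mol by 1.5 kcal/mol: outside the margin.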